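`COc1ccc([CH:5]=[N+:7]=[N-:1])cc1.FC(F)(F)[C:2]#[CH:3]`

C5-C3 and N1-C2 are the two bonds that have to be made in `COc1ccc([CH:5]=[N+:7]=[N-:1])cc1.FC(F)(F)[C:2]#[CH:3]>>COc1ccc([C@@H:5]2[N:7]=[N:1][C:2](C(F)(F)F)=[CH:3]2)cc1`. No bond breaks outright as drawn. The step drawn here, read from left to right, is a 1,3-dipolar cycloaddition of a diazo compound to an alkyne.

What are the two molecules? The diazo compound is `COc1ccc([CH:5]=[N+:7]=[N-:1])cc1`. Its chain of reacting atoms runs from C5 through N7 to N1, with a double bond on each side of N7. The formal plus charge stands on N7 and the formal minus charge on N1. The alkyne is `[CH:3]#[C:2]C(F)(F)F`, and its triple bond joins C2 and C3.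

Which groups stand at the reacting atoms? C5 bears one hydrogen and a para-methoxyphenyl group, with the methoxy group on the ring carbon opposite the point of attachment. C2 bears the trifluoromethyl group. C3 bears one hydrogen. N7 and N1 carry no substituent.

Which end meets which? The diazo carbon C5 joins the alkyne carbon C3, the one that bears hydrogen. The terminal nitrogen N1 joins C2, the carbon that bears the trifluoromethyl group.

What becomes of the multiple bonds? C5-N7 drops to a single bond. C3-C2 drops to a double bond. N7-N1 is drawn as a double bond on both sides of the arrow, while the two formal charges on N7 and N1 are gone from the drawing of the product.

What does the product look like? It is `COc1ccc([C@H:5]2[CH:3]=[C:2](C(F)(F)F)[N:1]=[N:7]2)cc1`, a ring of five atoms that runs C5, N7, N1, C2, C3 and back to C5. The trifluoromethyl group stays on C2 and the hydrogen stays on C3, at the two ends of the ring's carbon-carbon double bond. C5 now has four different neighbours: its hydrogen, the aromatic ring, N7 and C3. The product is drawn with one fixed configuration at that centre.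

What shape do the reacting atoms take on the way there? At the saddle point C5, N7, N1, C2 and C3 form a ring of five atoms, closed by the two bonds in the making, C5-C3 and N1-C2.

A bond's progress is the share made of its change in Wiberg bond order from end to end of the path; the energies, electronic, in the gas phase, at B3LYP-D3(BJ)/def2-SVP, count from the complex of the two partners. This step's barrier is 13.0 kcal/mol and its reaction energy -48.4 kcal/mol. At the saddle point C5-C3 measures 2.24 Å (bond order 0.30) and N1-C2 measures 2.33 Å (bond order 0.23).

There the two forming bonds have come 25% of their way on the mean; in its class, 233 steps computed alike, the median is 27% and eight of ten lie between 23% and 30%: this step lies inside that span. Cut in two at their median reaction energy, -44.0 kcal/mol, these steps part so: the more downhill half has its saddle points at a median of 25%, the other half at 28%: in this class the bonds have come less far at the saddle points of the more downhill steps; this step is of the more downhill half. Three classes, computed alike and ordered by their median reaction energies, each with that median and, behind it, the median of how far the bonds have come at its saddle points: this step's own class, 233 steps: -44.0 kcal/mol, 27%; 174 steps of the kind a 6 pi electrocyclic ring closure: -22.7 kcal/mol, 40%; 71 steps of the kind a 1,3-dipolar cycloaddition of nitrous oxide to an alkene: +0.9 kcal/mol, 42%. Eight of ten or more of the steps of this step's class keep within 4 points of its median; allow for as much on a next step of the class; less far the more downhill that next step is. At the more reliable ωB97M-V/def2-TZVP the median reaction energy for the 1,3-dipolar cycloaddition of nitrous oxide to an alkene would be about -5 kcal/mol in place of +0.9 kcal/mol, so over half of the steps counted for it are downhill, not uphill.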